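Start with what you can read off the drawing: `CC(=O)c1ccc([C:1](=[O:6])[CH:9]=[C:5]=[O:2])cc1.[CH:3]#[CH:10]>>CC(=O)c1ccc(-[c:1]2[o:6][cH:3][cH:10][c:5](=[O:2])[cH:9]2)cc1`. C1 carries a phenyl ring with an acetyl group in the para position, and O6 sits on C1 as a carbonyl oxygen. C1 is joined to C9, a carbon with one hydrogen, and C9 is double-bonded to C5, which holds O2 as the ketene oxygen. The partner is bare acetylene, with one hydrogen each on C3 and C10. As drawn, from left to right, this step is a [4+2] cycloaddition of an alpha-oxoketene with an alkyne to a 4H-pyran-4-one. Two bonds form, O6-C3 and C5-C10. The ring of the drawn product has six members, and you can see O2 left on it as the ring carbonyl.

What would one expect from these structures? The forecaster reasoned that C5 would be the most electrophilic carbon and that C10 would reach it first. It reasoned that negative charge would then run through C9 and C1 onto O6, and that O6 would close on C3. The forecaster concluded that C5-C10 would change before O6-C3 and that the path would run in two stages through a single transition state. The forecaster reasoned that bare acetylene would have to bend as its new bond formed, and that this bending would keep the barrier up. The forecaster judged that the transition state would be central, with C5-C10 partly shortened and O6-C3 barely begun.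

Now walk the path with the calculation. Energies are given in electronic energy at B3LYP-D3(BJ)/def2-SVP in the gas phase, unless something else is named, and a barrier is counted from the complex of the two partners. Bond orders are Wiberg bond orders in the IAO basis. Keep your eye on O6-C3 and C5-C10. At 2% of the stretch of the path in which the bonds change the electronic energy at B3LYP-D3(BJ)/def2-SVP in the gas phase is 13.4 kcal/mol above the complex of the two partners, with O6-C3 at 2.40 Å (bond order 0.05), C5-C10 at 2.46 Å (0.08).

Where does the transition state lie? The transition state comes at 32% of the stretch of the path in which the bonds change. The blind forecast that the transition state would be central does not hold: judged by how far the bond changes have come, the transition state is early.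

How high is that saddle point? The calculation finds a barrier of 19.9 kcal/mol in electronic energy above the complex of the two partners at B3LYP-D3(BJ)/def2-SVP in the gas phase. Beside it stands a barrier of 25.8 kcal/mol in electronic energy above the complex of the two partners at ωB97M-V/def2-TZVP//B3LYP-D3(BJ)/def2-SVP in the gas phase. The blind forecast of 27.0 kcal/mol for the barrier in electronic energy above the complex of the two partners at B3LYP-D3(BJ)/def2-SVP in the gas phase lies 7.1 kcal/mol over the calculated value.

And O6-C3 and C5-C10: do they change together or one after the other? The blind forecast that C5-C10 would change before O6-C3 along the path has the numbers leaning for it: the bond orders put C5-C10 ahead, though it does not lead by enough on every measure for a firm call.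

What shape does the path have? The forecast that the path would run in two stages does not hold: along the path the bonds change in one stage.

Go on down the path and look at O6-C3 and C5-C10 once more. At 75% of the stretch of the path in which the bonds change the electronic energy at B3LYP-D3(BJ)/def2-SVP in the gas phase is 14.3 kcal/mol below the complex of the two partners, with O6-C3 at 1.77 Å (bond order 0.78), C5-C10 at 1.62 Å (0.90). The point at 75% of that stretch is not the path's end: its energy stands 44.9 kcal/mol above the minimum at the product end of the path. For the step as a whole you get a -59.2 kcal/mol reaction energy in electronic energy between the minima at the two ends of the path at B3LYP-D3(BJ)/def2-SVP in the gas phase.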